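`C[C:5]([CH3:7])=[C:10](C)[CH-:1][N+:6]#[C:2]C1OCCO1`

Student: When somebody quotes the barrier for this step, which number do they mean?

Tutor: Let us begin with the structures. The bonds to make and break are H7-C2 and H7-C7, here in the reaction as drawn: `C[C:5]([CH3:7])=[C:10](C)[CH-:1][N+:6]#[C:2]C1OCCO1>>C[C:5](=[CH2:7])/[C:10](C)=[CH:1]\[N:6]=[CH:2]\C1OCCO1`. H7-C2 forms and H7-C7 breaks. H7 starts on the methyl carbon C7, which is bonded to C5. C5 is double-bonded to C10, C1 carries the formal negative charge, and N6 carries the formal positive charge. C2, the other atom of the triple bond to N6, holds a five-membered ring with two oxygens. In the same step, C7-C5 rises to a double bond, C5-C10 drops to a single bond, C10-C1 rises to a double bond and N6-C2 drops to a double bond. The step drawn here, read from left to right, is a [1,6] shift of hydrogen from a methyl group, cis to the dipole on the far carbon of the vinyl group, to the nitrile carbon of a C-vinyl nitrile ylide, giving a 2-azatriene.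

So what is open? How high is the saddle point? Does its height change with the kind of energy? And from which minimum do we count? Take these one at a time.

The setting, unless another is named: electronic energy, ωB97M-V/def2-TZVP//B3LYP-D3(BJ)/def2-SVP, the gas phase, with a barrier measured from the reactant at its lowest located minimum. For the bare electronic energy, the calculation finds a 15.9 kcal/mol barrier in electronic energy above the reactant at its lowest located minimum at ωB97M-V/def2-TZVP//B3LYP-D3(BJ)/def2-SVP in the gas phase.

Now go from one kind of energy to the next. Zero-point energy comes in with a 13.5 kcal/mol barrier in electronic energy with zero-point energy above the reactant at its lowest located minimum at ωB97M-V/def2-TZVP//B3LYP-D3(BJ)/def2-SVP in the gas phase. Enthalpy is the next kind, and it stands at a 12.6 kcal/mol barrier in enthalpy above the reactant at its lowest located minimum at ωB97M-V/def2-TZVP//B3LYP-D3(BJ)/def2-SVP in the gas phase. Harmonic free energy brings a 15.8 kcal/mol barrier in free energy (harmonic, 1 atm) above the reactant at its lowest located minimum at ωB97M-V/def2-TZVP//B3LYP-D3(BJ)/def2-SVP in the gas phase. The barrier, counted from the reactant at its lowest located minimum, moves by 0.1 kcal/mol when free energy (harmonic, 1 atm) takes the place of electronic energy at B3LYP-D3(BJ)/def2-SVP in the gas phase: the two values count as about the same. Treating the low modes after Grimme, the computed free energy shows a 15.0 kcal/mol barrier in free energy (low modes after Grimme, 1 atm) above the reactant at its lowest located minimum at ωB97M-V/def2-TZVP//B3LYP-D3(BJ)/def2-SVP in the gas phase.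

One term still needs a word. A standard state fixes the concentration or pressure at which each species is taken when its free energy is counted. The other standard state carries a 15.8 kcal/mol barrier in free energy (harmonic, 1 M) above the reactant at its lowest located minimum at ωB97M-V/def2-TZVP//B3LYP-D3(BJ)/def2-SVP in the gas phase, and with the low modes after Grimme it carries a 15.0 kcal/mol barrier in free energy (low modes after Grimme, 1 M) above the reactant at its lowest located minimum at ωB97M-V/def2-TZVP//B3LYP-D3(BJ)/def2-SVP in the gas phase.

Next, where does the count start? The minimum at the reactant end of the path is a starting point of its own, and from there the calculation has a 13.5 kcal/mol barrier in electronic energy above the minimum at the reactant end of the path at ωB97M-V/def2-TZVP//B3LYP-D3(BJ)/def2-SVP in the gas phase.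

Finally, where does the step lead? The step has a -24.5 kcal/mol reaction energy in electronic energy between the minima at the two ends of the path at ωB97M-V/def2-TZVP//B3LYP-D3(BJ)/def2-SVP in the gas phase. It also shows a -18.0 kcal/mol reaction energy in electronic energy between the minima at the two ends of the path at B3LYP-D3(BJ)/def2-SVP in the gas phase.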